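Student: How close can somebody come to the transition state of this rearrangement from the drawn structures alone?

Let us begin with what the forecaster could see. It had the labelled reaction, `Fc1cccc([C:9]([CH2:7][CH2:3][CH:1]=[CH2:4])=[CH2:8])c1>>Fc1cccc([C:9](=[CH2:7])[CH2:8][CH2:4][CH:1]=[CH2:3])c1`, the list of the bonds that change, the method and the medium. It had no energy, no length and no bond order from the calculation.

The drawing already says a good deal. Six carbon atoms run in a chain from C8 through C9, C7, C3 and C1 to C4. C3-C7 breaks, and C4-C8 forms. C7-C9 rises to a double bond and so does C1-C3, while C9-C8 drops to a single bond and so does C4-C1. The fluorophenyl ring stays on C9 throughout. Written without labels, the reactant `C=CCCC(=C)c1cccc(F)c1` and the product `C=CCCC(=C)c1cccc(F)c1` are the same molecule.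

From that sameness the forecaster reasoned that the two partial bonds should be equally long and equally developed. It therefore expected a transition state that would be neither early nor late but central. For the lengths the forecaster thought of the unsubstituted parent chain as its starting point. It reasoned that the aryl group on C9 should stabilise radical character developing there, and that this would pull the two allyl halves closer. The same effect was expected to take something off the parent's barrier. The fluorine atom was thought to be a spectator, remote from the reacting atoms.

Now to the calculation, one thing after the other. The reacting atoms form a ring of six atoms at the saddle point, in a chair shape. In the optimised structure the new bond appears as C4-C8 at 1.80 Å at the transition state. On this length, the forecast of 1.92 Å for C4-C8 was 0.12 Å too long, which counts as a hit. The bond that is given up starts as C3-C7 at 1.54 Å at the reactant end of the path, and the saddle point has C3-C7 at 1.79 Å at the transition state. The forecast of 1.92 Å for C3-C7 was 0.13 Å too long, which counts as a hit.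

How far have the two bonds come by then? One convention is needed here: by bond order is meant the Wiberg bond order in the IAO basis, by charge the IAO charge, at B3LYP-D3(BJ)/def2-SVP. The computed structure shows C4-C8 with a bond order of 0.67 at the transition state and C3-C7 with a bond order of 0.68. Counted as progress, on average the two forming and breaking bonds stand at 49% of their change in bond order. As to where the saddle point lies along the path, the blind forecast that the transition state would be central holds: the saddle point is central.

That leaves the height of the climb. A word on how the energies are counted: barriers are counted from the minimum at the reactant end of the path; unless something else is named they are given in electronic energy, in the gas phase, at ωB97M-V/def2-TZVP//B3LYP-D3(BJ)/def2-SVP. Reaching the chair costs a barrier in electronic energy above the minimum at the reactant end of the path at ωB97M-V/def2-TZVP//B3LYP-D3(BJ)/def2-SVP in the gas phase that comes to 36.2 kcal/mol. For this last item, the blind forecast of 29.0 kcal/mol for the barrier in electronic energy above the minimum at the reactant end of the path at ωB97M-V/def2-TZVP//B3LYP-D3(BJ)/def2-SVP in the gas phase was 7.2 kcal/mol too low.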